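`O=[C:8]=[CH:9]C(F)(F)F.FC(F)(F)C=[C:3]=[O:1]`

Picture two copies of one molecule meeting, and ask what a forecaster would think on first seeing them. The forecaster thought of a four-membered lactone built from the pair, with the carbon end of one copy attacking the middle carbon of the other. It reasoned that the oxygen of the second copy would close onto the carbonyl carbon of the first. The forecaster pictured a crossed approach, in which the two sets of pi orbitals of each copy would let both new bonds form in one event. The carbon-carbon bond was expected to run ahead, since the forecaster judged C9 a nucleophilic end meeting a strongly electrophilic C3. The carbon-oxygen bond was expected to close behind it, as negative charge gathered on O1 would collapse onto C8. What of the trifluoromethyl groups? The forecaster argued that they would sharpen the electrophilic carbons and weaken the nucleophile, and that the two effects should cancel. The barrier, it reasoned, should therefore resemble that of an ordinary dimerisation of this kind, somewhat reduced by polarisation. With one bond largely made and the other hardly started, the forecaster concluded that the transition state would be central.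

Now you need names for the two copies: partner A is `O=C=CC(F)(F)F`, which bears C8 and C9, and partner B is `O=C=CC(F)(F)F`, which bears O1 and C3. As drawn, C9-C3 forms and C8-O1 forms, and the ring of the product `O=[C:8]1[O:1]/[C:3](=C/C(F)(F)F)[C@@H:9]1C(F)(F)F` has four members.

Where do the two new bonds stand at the saddle point? Start with the carbon-carbon contact: the optimised structure has C9-C3 measuring 1.65 Å at the transition state, against C9-C3 measuring 1.51 Å at the product end of the path. The blind forecast of 2.05 Å for C9-C3 at the transition state was 0.40 Å too long. Turn to the oxygen contact, and you find C8-O1 measuring 2.36 Å, against C8-O1 measuring 1.40 Å at the product end of the path. For this second distance, the blind forecast of 2.55 Å for C8-O1 at the transition state was 0.19 Å too long.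

How far have the bonds come? One convention before that question: charges are IAO charges and bond orders are Wiberg bond orders in the IAO basis, at B3LYP-D3(BJ)/def2-SVP. In these terms C9-C3 stands at 74% of its change in bond order at the transition state, while C8-O1 stands at 15% of its change in bond order. Across the pair, the two forming bonds have made 44% of their change in bond order on average. On the place of the saddle point along the path, the blind forecast that the transition state would be central holds: the saddle point is central.

Does charge move between the copies? In the calculation, partner A has given up 0.51 e of charge at the transition state.

How high is the climb? Here is the convention for energies: unless something else is named, an energy here is an enthalpy at M06-2X/def2-TZVP on geometries from B3LYP-D3(BJ)/def2-SVP in the gas phase, and a barrier is counted from the separated molecules. Splitting the climb into parts, you see that the 14.4 kcal/mol of electronic energy to distort partner A, the 32.9 kcal/mol of electronic energy to distort partner B and the electronic interaction energy of -26.8 kcal/mol between them add up to the barrier of 20.5 kcal/mol in electronic energy above the separated molecules at B3LYP-D3(BJ)/def2-SVP in the gas phase. The product side lies at a reaction energy in enthalpy between the separate, relaxed molecules of the two sides at M06-2X/def2-TZVP//B3LYP-D3(BJ)/def2-SVP in the gas phase that comes to -20.8 kcal/mol. The calculation then arrives at a barrier of 25.4 kcal/mol in enthalpy above the separated molecules at M06-2X/def2-TZVP//B3LYP-D3(BJ)/def2-SVP in the gas phase. The blind forecast of 22.0 kcal/mol for the barrier in enthalpy above the separated molecules at M06-2X/def2-TZVP//B3LYP-D3(BJ)/def2-SVP in the gas phase was 3.4 kcal/mol too low.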